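Let us put the two molecules on the board. On the left stands `Clc1ccc(/[CH:9]=[S+:4]/[O-:6])cc1`: a chain of three atoms, C9, S4 and O6, with the chlorophenyl group and one hydrogen on C9. As drawn, S4 carries a formal positive charge and O6 a formal negative one. Beside it stands `N#CC[C:2]#[CH:1]`, whose triple bond runs between C1, the end carbon with its hydrogen, and C2, the carbon that carries the cyanomethyl group.

Each end of the chain, C9 and O6, takes one alkyne carbon, and a five-membered ring closes through C9, S4, O6, C1 and C2. There are two ways to pair those ends, and that is the whole fork. On the substituted carbon at carbon path, C9 bonds to C2 and O6 bonds to C1: `Clc1ccc(/[CH:9]=[S+:4]/[O-:6])cc1.N#CC[C:2]#[CH:1]>>N#CC[C:2]1=[CH:1][O:6][S:4][C@@H:9]1c1ccc(Cl)cc1`. On the substituted carbon at oxygen path the pairing is swapped, C9 bonding to C1 and O6 bonding to C2: `Clc1ccc(/[CH:9]=[S+:4]/[O-:6])cc1.N#CC[C:2]#[CH:1]>>N#CC[C:2]1=[CH:1][C@H:9](c2ccc(Cl)cc2)[S:4][O:6]1`. Two bonds form on each path, C9-S4 drops to a single bond on each, and the two alkyne carbons end up joined by a double bond in the ring. The products are `N#CCC1=COS[C@@H]1c1ccc(Cl)cc1` and `N#CCC1=C[C@H](c2ccc(Cl)cc2)SO1`, and they differ in which alkyne carbon carries the oxygen.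

What is open? How far has each new bond come at each transition state? Do the two new bonds of a path keep pace with each other? How high is each barrier, and which pairing has the lower one?

For the new bonds we use bond orders, and the bond orders are of Wiberg's kind, in the IAO basis, at B3LYP-D3(BJ)/def2-SVP. Take the substituted carbon at carbon path. At its transition state the reacting atoms form a ring of five atoms, with C9-C2 and O6-C1 forming. C9-C2 has made 30% of its change in bond order at the transition state of the substituted carbon at carbon path, and O6-C1 has made 29% of its change in bond order. Set side by side, at the transition state of the substituted carbon at carbon path, C9-C2 and O6-C1 are about equally far along.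

Now the substituted carbon at oxygen path. Its reacting atoms also form a ring of five atoms, and here C9-C1 and O6-C2 are the bonds forming. C9-C1 has made 34% of its change in bond order at the transition state of the substituted carbon at oxygen path, and O6-C2 has made 25% of its change in bond order.

Time to bring in energies. What follows is electronic energy at ωB97M-V/def2-TZVP on geometries from B3LYP-D3(BJ)/def2-SVP in the gas phase wherever nothing else is named, with each barrier counted from the separated molecules. Both paths go on the board in one line: going from the substituted carbon at carbon path to the substituted carbon at oxygen path lowers the barrier in electronic energy above the separated molecules at ωB97M-V/def2-TZVP//B3LYP-D3(BJ)/def2-SVP in the gas phase by 1.1 kcal/mol, from 17.4 kcal/mol to 16.3 kcal/mol. In the calculation, the substituted carbon at oxygen path is favoured over the substituted carbon at carbon path, of the paths computed.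

Now we lay the two transition states side by side. How far along the path does each stand? The transition state is early in both paths, and the mean share of their change in bond order that the two forming bonds have made at the transition state of the substituted carbon at carbon path, 30%, and that at the transition state of the substituted carbon at oxygen path, 30%, are about the same. How evenly do the two new bonds share the change on each path? The synchronicity at the transition state of the substituted carbon at oxygen path, 0.85, is smaller than that at the transition state of the substituted carbon at carbon path, 0.98.

Next we turn to the two ring products. The reaction energy in electronic energy between the separate, relaxed molecules of the two sides at ωB97M-V/def2-TZVP//B3LYP-D3(BJ)/def2-SVP in the gas phase on the substituted carbon at carbon path, -55.4 kcal/mol, and that on the substituted carbon at oxygen path, -56.1 kcal/mol, are about the same. One comparison of the two barriers remains for the board: the barrier in electronic energy above the separated molecules at B3LYP-D3(BJ)/def2-SVP in the gas phase on the substituted carbon at carbon path, 7.3 kcal/mol, and that on the substituted carbon at oxygen path, 7.1 kcal/mol, are about the same.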